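The reactant `C=[C:5]=[C:4](C)/[N:8]=[CH:2]\C` is a chain whose reacting atoms are C5, C4, N8 and C2. C5 is the middle carbon of an allene and carries a terminal methylene end. C4, next to it, bears a methyl group and is singly bonded to N8. N8 is doubly bonded to C2, and C2 holds a hydrogen and a methyl group.

What has to change to reach `C=[C:5]1[C:4](C)=[N:8][CH:2]1C`? The two ends of the chain meet and C2-C5 forms. As drawn, C4-C5 drops to a single bond, C4-N8 rises to a double bond and C2-N8 drops to a single bond. The methylene end stays doubly bonded to C5, outside the new ring. At the saddle point the reacting atoms form a ring of four atoms.

Where do the geometries come from? The saddle point and the minima on both sides of it were optimised at B3LYP-D3(BJ)/def2-SVP, and every other level named below is a single point on those geometries.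

How high is the climb to the saddle point, and how does the number differ from level to level? A convention comes before any energy: energies are given in electronic energy at B3LYP-D3(BJ)/def2-SVP in the gas phase, unless something else is named, and a barrier is counted from the minimum at the reactant end of the path. At the geometry's own level, ring closure meets a 35.0 kcal/mol barrier in electronic energy above the minimum at the reactant end of the path at B3LYP-D3(BJ)/def2-SVP in the gas phase.

What do the other three levels give for the same climb? The dispersion-free variant yields a 35.3 kcal/mol barrier in electronic energy above the minimum at the reactant end of the path at B3LYP/def2-SVP//B3LYP-D3(BJ)/def2-SVP in the gas phase. Next in the series stands a 37.7 kcal/mol barrier in electronic energy above the minimum at the reactant end of the path at M06-2X/def2-TZVP//B3LYP-D3(BJ)/def2-SVP in the gas phase. The third single point returns a 35.5 kcal/mol barrier in electronic energy above the minimum at the reactant end of the path at ωB97M-V/def2-TZVP//B3LYP-D3(BJ)/def2-SVP in the gas phase.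

What does the closure release or cost between the two minima? The optimisation level has a reaction energy of -9.4 kcal/mol in electronic energy between the minima at the two ends of the path at B3LYP-D3(BJ)/def2-SVP in the gas phase. Then comes a reaction energy of -9.5 kcal/mol in electronic energy between the minima at the two ends of the path at B3LYP/def2-SVP//B3LYP-D3(BJ)/def2-SVP in the gas phase. The next entry is a reaction energy of -9.9 kcal/mol in electronic energy between the minima at the two ends of the path at M06-2X/def2-TZVP//B3LYP-D3(BJ)/def2-SVP in the gas phase. The series ends with a reaction energy of -12.6 kcal/mol in electronic energy between the minima at the two ends of the path at ωB97M-V/def2-TZVP//B3LYP-D3(BJ)/def2-SVP in the gas phase.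

How does each barrier stand against that of the geometry's own level? In electronic energy in the gas phase, the change from B3LYP-D3(BJ)/def2-SVP to B3LYP/def2-SVP//B3LYP-D3(BJ)/def2-SVP moves the barrier, counted from the minimum at the reactant end of the path, by 0.2 kcal/mol, which counts as about the same. In electronic energy in the gas phase, the change from B3LYP-D3(BJ)/def2-SVP to M06-2X/def2-TZVP//B3LYP-D3(BJ)/def2-SVP raises the barrier, counted from the minimum at the reactant end of the path, by 2.7 kcal/mol. In electronic energy in the gas phase, the change from B3LYP-D3(BJ)/def2-SVP to ωB97M-V/def2-TZVP//B3LYP-D3(BJ)/def2-SVP moves the barrier, counted from the minimum at the reactant end of the path, by 0.5 kcal/mol, which counts as about the same.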